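`CNC(=O)[C:10](=[CH:1]/[CH:4]=[CH2:11])/[CH:8]=[CH:3]\[CH3:9]`

The question is how high the barrier of this step lies, and how that number depends on the way it is quoted. The methyl carbon C9 carries the hydrogen H9 and is bonded to C3. The methylene end C11 is bonded to C4, and the amide group sits on C10, midway along the chain that joins these two ends. The reaction as drawn is `CNC(=O)[C:10](=[CH:1]/[CH:4]=[CH2:11])/[CH:8]=[CH:3]\[CH3:9]>>CNC(=O)[C:10](/[CH:1]=[CH:4]\[CH3:11])=[CH:8]/[CH:3]=[CH2:9]`. H9-C11 forms and H9-C9 breaks. In the same step C9-C3, C8-C10 and C1-C4 rise to double bonds, while C3-C8, C10-C1 and C4-C11 drop to single bonds. As drawn, from left to right, this step is a [1,7]-sigmatropic hydrogen shift.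

The forecaster pictured the hydrogen bridging the two chain ends in a helical arrangement. It reasoned that the long chain could fold to reach this. It expected a barrier typical of such a step in a conjugated triene. The amide group should neither help nor hinder much. The forecaster reasoned that both sides were the same molecule, so they should be equal in energy.

For what follows, energies are given in electronic energy at ωB97M-V/def2-TZVP//B3LYP-D3(BJ)/def2-SVP in the gas phase, unless something else is named, and a barrier is counted from the reactant at its lowest located minimum. The saddle point lies at a barrier in electronic energy above the reactant at its lowest located minimum at ωB97M-V/def2-TZVP//B3LYP-D3(BJ)/def2-SVP in the gas phase that comes to 30.3 kcal/mol. The blind forecast of 22.0 kcal/mol for the barrier in electronic energy above the reactant at its lowest located minimum at ωB97M-V/def2-TZVP//B3LYP-D3(BJ)/def2-SVP in the gas phase was 8.3 kcal/mol too low.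

Adding the zero-point term brings a barrier in electronic energy with zero-point energy above the reactant at its lowest located minimum at ωB97M-V/def2-TZVP//B3LYP-D3(BJ)/def2-SVP in the gas phase that comes to 28.1 kcal/mol. The enthalpy of activation is the heat content of the saddle point minus that of the reactant, which is the electronic energy difference plus the zero-point and thermal terms. Enthalpy comes out as a barrier in enthalpy above the reactant at its lowest located minimum at ωB97M-V/def2-TZVP//B3LYP-D3(BJ)/def2-SVP in the gas phase that comes to 27.2 kcal/mol. The next kind of energy yields a barrier in free energy (harmonic, 1 atm) above the reactant at its lowest located minimum at ωB97M-V/def2-TZVP//B3LYP-D3(BJ)/def2-SVP in the gas phase that comes to 29.6 kcal/mol. With the low modes treated after Grimme and the standard state changed as well, the step has a barrier in free energy (low modes after Grimme, 1 M) above the reactant at its lowest located minimum at ωB97M-V/def2-TZVP//B3LYP-D3(BJ)/def2-SVP in the gas phase that comes to 29.3 kcal/mol.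

The level of theory is the next question. The barrier in electronic energy above the reactant at its lowest located minimum in the gas phase, always with the saddle point and the minima on both sides as optimised at B3LYP-D3(BJ)/def2-SVP, comes to 22.9 kcal/mol at B3LYP-D3(BJ)/def2-SVP, 25.8 kcal/mol at B3LYP/6-31G(d), 28.0 kcal/mol at ωB97X-D/6-311+G(d,p), 28.2 kcal/mol at ωB97X-D/def2-TZVP and 30.3 kcal/mol at ωB97M-V/def2-TZVP. Set against the method of the geometries, in electronic energy in the gas phase, the change from B3LYP-D3(BJ)/def2-SVP to ωB97X-D/def2-TZVP//B3LYP-D3(BJ)/def2-SVP raises the barrier, counted from the reactant at its lowest located minimum, by 5.3 kcal/mol.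

A continuum solvent comes last. Going from the gas phase to the SMD (solvation model based on density) continuum model of toluene at B3LYP-D3(BJ)/def2-SVP, in electronic energy, moves the barrier, counted from the reactant at its lowest located minimum, by 0.4 kcal/mol, which counts as about the same. Going from the gas phase to the SMD (solvation model based on density) continuum model of acetonitrile at B3LYP-D3(BJ)/def2-SVP, in electronic energy, moves the barrier, counted from the reactant at its lowest located minimum, by 0.8 kcal/mol, which counts as about the same.

The step has a reaction energy of -2.3 kcal/mol in electronic energy between the minima at the two ends of the path at ωB97M-V/def2-TZVP//B3LYP-D3(BJ)/def2-SVP in the gas phase. The blind forecast of 0.0 kcal/mol for the reaction energy in electronic energy between the separate, relaxed molecules of the two sides at ωB97M-V/def2-TZVP//B3LYP-D3(BJ)/def2-SVP in the gas phase was exactly right, which counts as a hit.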